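Notes for later: fluoride against two primary bromides, one group changed.

Read the drawn structures first. The attacker in both cases is `[F-:6]`, a lone anion with its one negative charge on F6. The isobutyl member as drawn: `[F-:6].CC(C)[CH2:9][Br:8]>>CC(C)[CH2:9][F:6].[Br-:8]`. The 4-methylbenzyl member as drawn: `[F-:6].Cc1ccc([CH2:9][Br:8])cc1>>Cc1ccc([CH2:9][F:6])cc1.[Br-:8]`. In both, C9 is a methylene carbon holding Br8 and two hydrogens, and at the end F6 sits on C9 with Br8 gone as bromide. F6-C9 forms and C9-Br8 breaks, in the same step.

The one change sits directly on C9, the carbon shared by both reacting bonds. In the isobutyl member the remaining neighbour of C9 is a saturated carbon carrying two methyl groups and a hydrogen. In the 4-methylbenzyl member that neighbour is a ring carbon, and a methyl group stands para to it on the ring. Attacker and leaving atom are common to both.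

The forecaster reasoned that the ring's pi system would overlap with the orbital developing at C9 and would delocalize the charge gathering there. It expected the para methyl group to add slightly to this. The forecaster thought the isopropyl fragment would offer no such help. It reasoned that branching next to C9 would obstruct the approach of fluoride from the back. The forecaster concluded that both effects should point the same way, with the 4-methylbenzyl transition state expected to lie below the isobutyl one by a gap it put a figure on.

Unless something else is named, barriers are counted from the complex of the two partners and given in electronic energy, in a conductor-like polarizable continuum model of acetonitrile, at ωB97M-V/def2-TZVP//B3LYP-D3(BJ)/ma-def2-SVP (with p functions on hydrogen); the geometries were optimised in that medium too. On the direction of the gap: the blind forecast that the 4-methylbenzyl member would have the lower barrier holds: the barrier in electronic energy above the complex of the two partners at ωB97M-V/def2-TZVP//B3LYP-D3(BJ)/ma-def2-SVP (with p functions on hydrogen) in a conductor-like polarizable continuum model of acetonitrile for the isobutyl member, 11.3 kcal/mol, is higher than that for the 4-methylbenzyl member, 8.1 kcal/mol. The blind forecast of 6.0 kcal/mol for the gap by which the 4-methylbenzyl member would lie below the other, both barriers taken in electronic energy above the complex of the two partners at ωB97M-V/def2-TZVP//B3LYP-D3(BJ)/ma-def2-SVP (with p functions on hydrogen) in a conductor-like polarizable continuum model of acetonitrile, came out 2.8 kcal/mol too large. Member against member, the barrier in electronic energy above the complex of the two partners at ωB97M-V/def2-TZVP//B3LYP-D3(BJ)/ma-def2-SVP (with p functions on hydrogen) in a conductor-like polarizable continuum model of acetonitrile of the 4-methylbenzyl member lies 3.2 kcal/mol below that of the isobutyl member. The method behind the geometries has its own pair of numbers, with a barrier for the isobutyl member of 12.5 kcal/mol in electronic energy above the complex of the two partners at B3LYP-D3(BJ)/ma-def2-SVP (with p functions on hydrogen) in a conductor-like polarizable continuum model of acetonitrile. Beside it stands a barrier for the 4-methylbenzyl member of 7.4 kcal/mol in electronic energy above the complex of the two partners at B3LYP-D3(BJ)/ma-def2-SVP (with p functions on hydrogen) in a conductor-like polarizable continuum model of acetonitrile.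

Now each transition state, one bond at a time. I take the incoming bond to begin with, F6-C9, then the outgoing one, C9-Br8. The bond orders are of Wiberg's kind, in the IAO basis, at B3LYP-D3(BJ)/ma-def2-SVP (with p functions on hydrogen). In the optimised structures, F6-C9 at the transition state of the isobutyl member, 2.13 Å, is shorter than that bond at the transition state of the 4-methylbenzyl member, 2.25 Å. On the bond-order side, the share of its change in bond order that F6-C9 has made at the transition state of the 4-methylbenzyl member, 22%, is smaller than that at the transition state of the isobutyl member, 30%.

C9-Br8 comes next, with a C9-Br8 distance of 2.51 Å at the transition state of the isobutyl member and a C9-Br8 distance of 2.48 Å at the transition state of the 4-methylbenzyl member. For its change in bond order, the share of its change in bond order that C9-Br8 has made at the transition state of the isobutyl member, 50%, and that at the transition state of the 4-methylbenzyl member, 47%, are about the same.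

Within each member the two bonds can be set against each other. At the transition state of the isobutyl member, C9-Br8 is further along than F6-C9. Likewise, C9-Br8 is further along than F6-C9 at the transition state of the 4-methylbenzyl member. Placed along the path, the transition state is early in both members.

At the other end of the step stand the drawn products, with F6 on C9 and Br8 as bromide. Comparing those ends, the reaction energy in electronic energy between the minima at the two ends of the path at ωB97M-V/def2-TZVP//B3LYP-D3(BJ)/ma-def2-SVP (with p functions on hydrogen) in a conductor-like polarizable continuum model of acetonitrile for the isobutyl member, -29.3 kcal/mol, and that for the 4-methylbenzyl member, -29.2 kcal/mol, are about the same.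

Does the F6-C9 distance at the transition state go along with the barrier?

In this pair the lower barrier in electronic energy above the complex of the two partners at ωB97M-V/def2-TZVP//B3LYP-D3(BJ)/ma-def2-SVP (with p functions on hydrogen) in a conductor-like polarizable continuum model of acetonitrile goes with the longer F6-C9 distance at the transition state.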